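`O=[N+:7]([O-])[C@@:8](c1ccncc1)(C1CC1)[C:1](=[O:2])[O-:4]`

Notes to self, for later. C8 is the centre to watch. It carries four groups: the nitro group through N7, a pyridyl ring, a cyclopropyl ring and the carboxylate carbon C1, which holds O2 and O4. The formal minus of the carboxylate sits on O4, and N7 carries a formal plus.

Here is the step: `O=[N+:7]([O-])[C@@:8](c1ccncc1)(C1CC1)[C:1](=[O:2])[O-:4]>>[O:2]=[C:1]=[O:4].[O-][N+:7]([O-])=[C:8](c1ccncc1)C1CC1`.

The step drawn here, read from left to right, is a loss of carbon dioxide from a nitroacetate anion.

Only C1-C8 breaks, and the drawing shows no new bond between separate atoms. C1 leaves with O2 and O4 as carbon dioxide, and O4-C1 rises to a double bond. On the other side, C8-N7 rises to a double bond, and both oxygens on N7 carry a formal minus.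

From the structures one would expect the electron pair left on C8 to flow into the nitro group as the main sink. The forecaster reasoned that the barrier would depend on how well C8 carries the growing negative charge. The pyridyl ring should take a further share of that charge, and the cyclopropyl ring should help too. The forecaster thought that repulsion between the carboxylate and the nitro group would ease along the way. The forecaster pictured the carboxylate bending toward linearity at the saddle point, so that carbon dioxide would already be nearly formed. All of this was expected to ease the climb. For the overall energy, the forecaster expected the release of carbon dioxide and the spreading of charge in the anion to take the step downhill. The loss of a covalent bond should keep that descent from being steep.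

How high is the saddle point?

Unless something else is named, barriers are counted from the reactant at its lowest located minimum and given in electronic energy, in a conductor-like polarizable continuum model of water, at ωB97M-V/def2-TZVP//B3LYP-D3(BJ)/ma-def2-SVP (with p functions on hydrogen); the geometries were optimised in that medium too.

The calculation gives a barrier of 14.3 kcal/mol above the reactant at its lowest located minimum, in electronic energy at ωB97M-V/def2-TZVP//B3LYP-D3(BJ)/ma-def2-SVP (with p functions on hydrogen) in a conductor-like polarizable continuum model of water.

The blind forecast of 18.0 kcal/mol for the barrier in electronic energy above the reactant at its lowest located minimum at ωB97M-V/def2-TZVP//B3LYP-D3(BJ)/ma-def2-SVP (with p functions on hydrogen) in a conductor-like polarizable continuum model of water lies 3.7 kcal/mol over the calculated value.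

The path has its own minimum at the reactant end, which makes a second starting point. Counting from there gives a barrier of 14.2 kcal/mol above the minimum at the reactant end of the path, in electronic energy at ωB97M-V/def2-TZVP//B3LYP-D3(BJ)/ma-def2-SVP (with p functions on hydrogen) in a conductor-like polarizable continuum model of water.

Next, the functional and basis set. One set of structures, the saddle point and the minima on both sides as optimised at B3LYP-D3(BJ)/ma-def2-SVP (with p functions on hydrogen), gives a barrier in electronic energy above the reactant at its lowest located minimum in a conductor-like polarizable continuum model of water of 9.8 kcal/mol at B3LYP-D3(BJ)/ma-def2-SVP (with p functions on hydrogen), 7.8 kcal/mol at B3LYP-D3(BJ)/def2-TZVP, 12.8 kcal/mol at ωB97X-D/def2-TZVP and 14.3 kcal/mol at ωB97M-V/def2-TZVP.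

Solvent effects on the climb come last, in three media. Going from the gas phase to a conductor-like polarizable continuum model of dichloromethane at B3LYP-D3(BJ)/ma-def2-SVP (with p functions on hydrogen), both on the geometries optimised in a conductor-like polarizable continuum model of water, in electronic energy, raises the barrier, counted from the reactant at its lowest located minimum, by 5.7 kcal/mol. Next, going from the gas phase to a conductor-like polarizable continuum model of acetonitrile at B3LYP-D3(BJ)/ma-def2-SVP (with p functions on hydrogen), both on the geometries optimised in a conductor-like polarizable continuum model of water, in electronic energy, raises the barrier, counted from the reactant at its lowest located minimum, by 6.3 kcal/mol. Lastly, going from the gas phase to a conductor-like polarizable continuum model of water at B3LYP-D3(BJ)/ma-def2-SVP (with p functions on hydrogen), both on the geometries optimised in a conductor-like polarizable continuum model of water, in electronic energy, raises the barrier, counted from the reactant at its lowest located minimum, by 6.4 kcal/mol.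

Now where the step leads. The path ends on a reaction energy that comes to 2.6 kcal/mol between the minima at the two ends of the path, in electronic energy at ωB97M-V/def2-TZVP//B3LYP-D3(BJ)/ma-def2-SVP (with p functions on hydrogen) in a conductor-like polarizable continuum model of water. Its two ends also carry a reaction energy that comes to -0.6 kcal/mol between the minima at the two ends of the path, in electronic energy at B3LYP-D3(BJ)/ma-def2-SVP (with p functions on hydrogen) in a conductor-like polarizable continuum model of water. The step also has a reaction energy that comes to 6.1 kcal/mol between the separate, relaxed molecules of the two sides, in electronic energy at ωB97M-V/def2-TZVP//B3LYP-D3(BJ)/ma-def2-SVP (with p functions on hydrogen) in a conductor-like polarizable continuum model of water.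

The blind forecast of -6.0 kcal/mol for the reaction energy in electronic energy between the separate, relaxed molecules of the two sides at ωB97M-V/def2-TZVP//B3LYP-D3(BJ)/ma-def2-SVP (with p functions on hydrogen) in a conductor-like polarizable continuum model of water lies 12.1 kcal/mol under the calculated value.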